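`CCCc1ccc[n:7]c1.[CH2:2]1[O:8][O:6]1`

Start with what you can read off the drawing. N7 is the nitrogen of a six-membered ring, and a propyl chain stands on the ring carbon two bonds away from it. O8 sits in a three-membered ring, bonded to both O6 and C2, and C2 is a methylene carbon. Here is the step as drawn: `CCCc1ccc[n:7]c1.[CH2:2]1[O:8][O:6]1>>CCCc1ccc[n+:7]([O-:8])c1.[CH2:2]=[O:6]`. The step drawn here, read from left to right, is an oxidation of a pyridine at nitrogen to its N-oxide by a dioxirane.

What has to change? N7-O8 forms, O8-O6 breaks, O8-C2 breaks, and O6-C2 rises to a double bond. On the right-hand side you see a formal plus on N7 and a formal minus on O8.

What would you expect from these structures alone? You would expect the lone pair on N7 to attack O8. The forecaster reasoned that this push should stretch and cleave O8-O6. It reasoned that the electrons left on O6 would then move toward C2, and that O8-C2 would release only afterwards. The forecaster concluded that O8-O6 should change first, because it would be the weakest bond and the one under attack. The forecaster pictured one transition state with two phases on the path: cleavage of the oxygen-oxygen bond, then release of the carbonyl fragment. The transition state should lie early, closer to the complex than to the products. The forecaster argued that a weak breaking bond and a strong pull toward the products should keep the barrier down.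

Now turn to the calculation. The level is B3LYP-D3(BJ)/def2-SVP in the gas phase, the energies are given in electronic energy and a barrier is counted from the complex of the two partners, unless something else is named. The charges are IAO charges and the bond orders are of Wiberg's kind, in the IAO basis.

Look at O8 and its three bonds: 23% of the way along the stretch of the path in which the bonds change, the electronic energy at B3LYP-D3(BJ)/def2-SVP in the gas phase lies 12.5 kcal/mol above the complex of the two partners; N7-O8 measures 2.01 Å (bond order 0.25), O8-O6 measures 1.73 Å (0.70), O8-C2 measures 1.38 Å (0.95).

Where does the transition state lie? The transition state comes at 45% of the stretch of the path in which the bonds change. The blind forecast that the transition state would be early holds: early or late is judged here by the bond orders: on average the three forming and breaking bonds have come 36% of their way at the transition state (early under 40%, late over 60%), which makes it early; the place on the way, in per cent of the stretch, is a second measure.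

How high does it stand? The calculation gives a barrier of 24.5 kcal/mol above the complex of the two partners, in electronic energy at ωB97M-V/def2-TZVP//B3LYP-D3(BJ)/def2-SVP in the gas phase. The path itself carries a barrier of 15.7 kcal/mol above the complex of the two partners, in electronic energy at B3LYP-D3(BJ)/def2-SVP in the gas phase. The blind forecast of 11.0 kcal/mol for the barrier in electronic energy above the complex of the two partners at B3LYP-D3(BJ)/def2-SVP in the gas phase was 4.7 kcal/mol too low.

Do O8-O6 and O8-C2 change together or one after the other? O8-O6 reaches half of its change at 41% of the stretch of the path in which the bonds change, and O8-C2 reaches half of its change at 70% of that stretch. On the sequence of these two: the blind forecast that O8-O6 would change before O8-C2 along the path holds: along the path O8-C2 lags behind O8-O6.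

And the shape of the path as a whole? The forecast that the path would run in two stages does not hold: along the path the bonds change in one stage.

Look at the bonds around O8 once more: 96% of the way along the stretch of the path in which the bonds change, the electronic energy at B3LYP-D3(BJ)/def2-SVP in the gas phase lies 22.4 kcal/mol below the complex of the two partners; N7-O8 measures 1.28 Å (bond order 1.22), O8-O6 measures 2.45 Å (0.06), O8-C2 measures 1.95 Å (0.21). From the point at 96% of that stretch the energy has 16.4 kcal/mol yet to fall to the minimum at the product end of the path. The step carries a -38.8 kcal/mol reaction energy between the minima at the two ends of the path, in electronic energy at B3LYP-D3(BJ)/def2-SVP in the gas phase. On the same geometries the more reliable ωB97M-V/def2-TZVP gives this step a reaction energy of -31.5 kcal/mol.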